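Student: In this reaction, `C[Si](C)(C)[N:4]=[N+:9]=[N-:1].CO/[CH:7]=[CH:2]/C>>CO[C@H:7]1[N:4]([Si](C)(C)C)[N:9]=[N:1][C@@H:2]1C`, is it the central nitrogen of the azide group whose charge changes most on the way to the transition state?

Tutor: As drawn, one molecule is an azide whose inner nitrogen bears a trimethylsilyl group, and the other is an alkene with a methoxy group on one carbon and a methyl group on the other. Two bonds form, N4-C7 and N1-C2, and they close a ring of five atoms in the product. In the calculation, at the reactant end of the path the two partners lie side by side in one complex.

In e, and in the order reactant end of the path, transition state, product end, the labelled atoms bear these IAO charges, at B3LYP-D3(BJ)/def2-SVP: N4 -0.53, -0.48, -0.38; N9 0.35, 0.17, -0.03; N1 -0.25, -0.21, -0.21; C7 0.05, 0.10, 0.15; C2 -0.22, -0.18, -0.05.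

For the azide nitrogens and the alkene carbons, among the labelled atoms N9 has become more negative by 0.18 e on the way to the transition state, more than any other. N9 is the middle nitrogen of the azide group, drawn with a formal positive charge, and it sits between the nitrogen that bears silicon and the terminal nitrogen; in the product it is one end of the nitrogen-nitrogen double bond of the ring.

The Wiberg bond orders (IAO basis, at B3LYP-D3(BJ)/def2-SVP) of the bonds that change, again at the reactant end of the path, the transition state and the product end: N4-C7 0.00, 0.31, 0.98; N1-C2 0.00, 0.40, 0.98; N4-N9 1.58, 1.43, 1.15; C7-C2 1.83, 1.44, 0.96; N9-N1 2.27, 2.04, 1.81.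

A synchronicity of 1 would mean that the bonds that form or break (N4-C7 and N1-C2) have all gone through the same share of their change in bond order at the transition state; it is 0.88, and the bonds that only change their order are not counted in it.

N1-C2 joins the terminal azide nitrogen to the alkene carbon that bears the methyl group, and the transition state has a single imaginary frequency of 438i cm-1; of the stretching of the two forming bonds in that mode N1-C2 makes up the largest share, 60%.

Reactant end of the path, transition state, product end: in that order, the sum of the Wiberg orders of the changing bonds that end at one atom: N9 (N4-N9 and N9-N1): 3.85, 3.47, 2.96, the transition state's neither the lowest nor the highest of the three by as much as 0.10.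

For the ring closure through N4-C7 and N1-C2 the calculation finds a 23.5 kcal/mol barrier in electronic energy above the separated molecules at ωB97M-V/def2-TZVP//B3LYP-D3(BJ)/def2-SVP in the gas phase.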